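`c1ccc([N+:1](=[CH2:9])[O-:3])cc1.C1C[CH:7]=[CH:6]1>>c1ccc([N:1]2[CH2:9][C@H:6]3CC[C@H:7]3[O:3]2)cc1`

`COC(=O)C[N+:1](=[CH2:9])[O-:3].C1C[CH:7]=[CH:6]1>>COC(=O)C[N:1]1[CH2:9][C@@H:6]2CC[C@@H:7]2[O:3]1`

As drawn, from left to right, either reaction is a 1,3-dipolar cycloaddition of a nitrone to an alkene.

Same in both: the alkene is cyclobutene, a four-membered carbon ring whose one double bond is C6-C7, and the reacting end of the nitrone is the chain C9, N1, O3. C9 is a plain methylene end, double-bonded to N1. N1 carries the formal positive charge, and O3, singly bonded to N1, carries the formal negative charge. Two bonds form, C9-C6 and O3-C7, and nothing is drawn as breaking. C9-N1 drops to a single bond, and C6-C7 drops to a single bond. The formal charges on N1 and O3 are gone in the products.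

The one thing changed is the group on N1: a phenyl ring, joined through a ring carbon, in the phenyl member; a methylene carbon carrying a methyl ester in the (methoxycarbonyl)methyl member. N1 takes neither new bond, but it is bonded directly to C9 and O3, the two nitrone atoms that do. Note for later: the varied group sits on the atom next to both bond-forming atoms.

Each product is a bicycle: a five-membered ring of N1, C9, C6, C7 and O3, fused at C6-C7 to the four-membered carbon ring, with the varied group still on N1.

Either member's barrier starts from the separated molecules; gaps of 1.0 kcal/mol or less are left uncalled; one set of geometries, from B3LYP-D3(BJ)/def2-SVP, serves both levels; the kind of energy and the medium stay the same throughout: electronic energy, in the gas phase. The members are compared by their endo transition states, and the exo ones are left out.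

The phenyl member's barrier stands at 3.7 kcal/mol and the (methoxycarbonyl)methyl member's at 7.3 kcal/mol at B3LYP-D3(BJ)/def2-SVP; the gap is 3.6 kcal/mol, and the lower barrier is the phenyl member's.

At ωB97M-V/def2-TZVP one finds a barrier of 10.0 kcal/mol for the phenyl member and of 13.0 kcal/mol for the (methoxycarbonyl)methyl member, a gap of 3.0 kcal/mol with the phenyl member as the lower.

Set against B3LYP-D3(BJ)/def2-SVP, ωB97M-V/def2-TZVP moves the phenyl member's barrier by +6.3 kcal/mol and the (methoxycarbonyl)methyl member's by +5.7 kcal/mol; the (methoxycarbonyl)methyl member's barrier less the phenyl member's makes a gap of +3.6 kcal/mol before the change and of +3.0 kcal/mol after, a move of 0.6 kcal/mol.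

Taking the counted pairs of the class together, 203 pairs of 275 reactions, a barrier's move has a median size of 5.3 kcal/mol, a gap's move one of 0.6 kcal/mol, and eight of ten gaps move by no more than 1.1 kcal/mol; where the gap is called at B3LYP-D3(BJ)/def2-SVP, in 133 pairs, the order holds at ωB97M-V/def2-TZVP in 106, turns in none and is too close to call in 27; the count takes in this pair too.

With a further pair of the class in view, the gap at B3LYP-D3(BJ)/def2-SVP carries over to ωB97M-V/def2-TZVP as it is, within 1.1 kcal/mol in eight cases of ten; the barriers themselves move at least twice as far: 5.3 kcal/mol in the median against 0.6 kcal/mol; these numbers are on the change of level alone, not on how true either level is.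

This pair's gap moves by 0.6 kcal/mol, within the allowance of 1.1 kcal/mol; the order of the two holds, with the phenyl member the lower at B3LYP-D3(BJ)/def2-SVP as at ωB97M-V/def2-TZVP.

How often such an estimate holds was counted on some computed cases of the class; for further cases it may hold less often.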